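What did the forecaster have before it? Only the drawn structures, the list of bonds that change, the anti shape, and the level and medium of the calculation to come. No energy, no length and no bond order was in view. The reaction as drawn is `CC(C)(C)[S-:2].[CH3:8][CH2:4][Br:9]>>CC(C)(C)[SH:2].[CH2:8]=[CH2:4].[Br-:9]`.

Who is who? Partner A is `CC(C)(C)[S-:2]`, which bears S2, and partner B is `[CH3:8][CH2:4][Br:9]`, which bears C4, H8, C8 and Br9. On paper S2-H8 forms, H8-C8 breaks and C4-Br9 breaks, and ethene, the thiol and bromide are left.

How high would the climb be? The forecaster reasoned that the thiolate is a soft and rather weak base. It reasoned that the primary bromide carries nothing that would help the new alkene. The forecaster thought that a polar medium would dampen the basicity of the sulfur anion further. From these points it expected an elimination that costs clearly more than one with a strong, hard base would.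

What would the transition state look like? The forecaster argued that a weak base should have to pull H8 some way off C8 before the top is reached. It reasoned that bromide leaves easily, and that the medium would steady the departing charge. The forecaster expected both breaking bonds to be visibly stretched. Its guess for the overall position was a central transition state.

Now to the optimised saddle point, beginning with the proton. The carbon-hydrogen bond starts with an H8-C8 distance of 1.10 Å at the reactant end of the path, and the saddle point has an H8-C8 distance of 1.26 Å at the transition state. On this stretch: the forecast of 1.40 Å for H8-C8 is 0.14 Å longer than the calculated value and counts as a hit. On the receiving side the structure has an S2-H8 distance of 1.87 Å, against an S2-H8 distance of 1.35 Å at the product end of the path.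

Where is the leaving group? The calculation finds a C4-Br9 distance of 2.00 Å at the reactant end of the path and a C4-Br9 distance of 2.59 Å at the transition state. The forecast of 2.45 Å for C4-Br9 is 0.14 Å shorter than the calculated value and counts as a hit.

How far has each bond come? A word on the measure is needed here: the charges are IAO charges and the bond orders are of Wiberg's kind, in the IAO basis, at B3LYP-D3(BJ)/ma-def2-SVP (with p functions on hydrogen). By that measure S2-H8 has made 32% of its change in bond order at the transition state, and H8-C8 has made 37% of its change in bond order. For the leaving group, C4-Br9 has made 61% of its change in bond order. Between the two carbon atoms the analysis shows C8-C4 with a bond order of 1.36. Across the set, the three forming and breaking bonds have made 44% of their change in bond order on average, with a synchronicity of 0.80 at the transition state. As to where that places the saddle point, the blind forecast that the transition state would be central holds: the transition state is central.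

Where does the charge go? Sulfur starts as S2 with a charge of -0.92 e at the reactant end of the path and becomes S2 with a charge of -0.59 e at the transition state. Bromine goes from Br9 with a charge of -0.16 e at the reactant end of the path to Br9 with a charge of -0.69 e at the transition state. Seen by fragments, partner A has given up 0.39 e of charge at the transition state.

What moves at the top of the path? The saddle point has a single imaginary frequency of 497i cm-1, and of the stretching of the three forming and breaking bonds in the imaginary mode, S2-H8 makes up 59%. As for the course of the path, the path has a single stage.

What remains is the energy, and its convention comes with it: unless something else is named, an energy here is an electronic energy at ωB97M-V/def2-TZVP on geometries from B3LYP-D3(BJ)/ma-def2-SVP (with p functions on hydrogen) in a conductor-like polarizable continuum model of acetonitrile, and a barrier is counted from the complex of the two partners; the geometries were optimised in that medium too. From end to end the step has a reaction energy of -15.6 kcal/mol in electronic energy between the minima at the two ends of the path at ωB97M-V/def2-TZVP//B3LYP-D3(BJ)/ma-def2-SVP (with p functions on hydrogen) in a conductor-like polarizable continuum model of acetonitrile. The climb to the saddle point comes out as a 24.6 kcal/mol barrier in electronic energy above the complex of the two partners at ωB97M-V/def2-TZVP//B3LYP-D3(BJ)/ma-def2-SVP (with p functions on hydrogen) in a conductor-like polarizable continuum model of acetonitrile. Set against that number, the blind forecast of 22.0 kcal/mol for the barrier in electronic energy above the complex of the two partners at ωB97M-V/def2-TZVP//B3LYP-D3(BJ)/ma-def2-SVP (with p functions on hydrogen) in a conductor-like polarizable continuum model of acetonitrile lies 2.6 kcal/mol under the calculated value.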